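Student: When someone quotes "the barrier" for this rearrangement, which number do they mean?

Tutor: Let us start with what the drawing shows. In `CO[C:4](=[CH2:3])[O:5][CH2:8]/[CH:9]=[CH:6]/c1ccoc1`, C4 carries a methoxy group, the methylene C3 and the oxygen O5. O5 is bonded to the methylene C8, which is joined through C9 to C6, and C6 bears a furyl ring attached at its three-position. In `CO[C:4]([CH2:3][C@H:6](c1ccoc1)[CH:9]=[CH2:8])=[O:5]` the furyl ring stands on a saturated C6, and C8 is the end of a vinyl group. Reading the two drawings side by side: C3-C6 forms. O5-C8 breaks. C4-O5 rises to a double bond, and so does C8-C9. C3-C4 drops to a single bond, and C9-C6 drops to a single bond as well. The reacting atoms form a ring of six atoms at the transition state, and its shape is a chair.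

What would one expect from the structures alone? The forecaster reasoned that the second alkoxy group on C4 would stabilise a transition state with partial carbonyl character. It therefore expected the barrier to lie below that of a plain allyl vinyl ether. The forecaster thought that the furyl group would help the transition state somewhat. For the reaction energy, the forecaster argued that the ester carbonyl and the new carbon-carbon bond should make the step clearly exothermic. It expected the lost conjugation between furyl ring and alkene to take something away from that.

Now a convention is needed: unless something else is named, an energy here is an electronic energy at ωB97M-V/def2-TZVP on geometries from B3LYP-D3(BJ)/def2-SVP in the gas phase, and a barrier is counted from the reactant at its lowest located minimum. For the saddle point the calculation finds a 25.5 kcal/mol barrier in electronic energy above the reactant at its lowest located minimum at ωB97M-V/def2-TZVP//B3LYP-D3(BJ)/def2-SVP in the gas phase. On that height, the blind forecast of 23.0 kcal/mol for the barrier in electronic energy above the reactant at its lowest located minimum at ωB97M-V/def2-TZVP//B3LYP-D3(BJ)/def2-SVP in the gas phase was 2.5 kcal/mol too low. The blind forecast of -24.0 kcal/mol for the reaction energy in electronic energy between the separate, relaxed molecules of the two sides at ωB97M-V/def2-TZVP//B3LYP-D3(BJ)/def2-SVP in the gas phase was 8.5 kcal/mol too high.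

That was the bare electronic energy, and now we go through the other kinds. With the vibrational ground state counted in, going from electronic energy to electronic energy with zero-point energy at B3LYP-D3(BJ)/def2-SVP in the gas phase lowers the barrier, counted from the reactant at its lowest located minimum, by 1.6 kcal/mol. The enthalpy of activation is the difference in enthalpy between the transition state and the reactant, thermal energy of motion included. For this step, going from electronic energy to enthalpy at B3LYP-D3(BJ)/def2-SVP in the gas phase lowers the barrier, counted from the reactant at its lowest located minimum, by 1.8 kcal/mol. Next comes the harmonic free energy: going from electronic energy to free energy (harmonic, 1 atm) at B3LYP-D3(BJ)/def2-SVP in the gas phase moves the barrier, counted from the reactant at its lowest located minimum, by 0.9 kcal/mol, which counts as about the same. With the other treatment of the low modes, the same saddle point has a 24.2 kcal/mol barrier in free energy (low modes after Grimme, 1 atm) above the reactant at its lowest located minimum at ωB97M-V/def2-TZVP//B3LYP-D3(BJ)/def2-SVP in the gas phase. Changing the standard state leaves us with a 24.2 kcal/mol barrier in free energy (low modes after Grimme, 1 M) above the reactant at its lowest located minimum at ωB97M-V/def2-TZVP//B3LYP-D3(BJ)/def2-SVP in the gas phase.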